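`[H]/N=C(/C)[N@@+:3](N)([CH:6]=C)[CH2-:9]`

Notes to self on the vinyl shift. Two bonds matter: C9-C6 forms and N3-C6 breaks. Nothing else in the skeleton is redrawn.

The reactant is `[H]/N=C(/C)[N@@+:3](N)([CH:6]=C)[CH2-:9]`. N3 carries a formal positive charge and four substituents: the amidine carbon, an amino group, the vinyl group through C6, and the methylene C9, which carries the formal negative charge. So plus and minus sit on neighbouring atoms. The product is `[H]/N=C(/C)[N:3](N)[CH2:9][CH:6]=C`. There N3 is neutral with three substituents, and C9 has become an ordinary methylene sitting between N3 and C6. The vinyl group has become the end of an allyl chain. In effect C6 moves from N3 over to C9, while the link from N3 to C9 stays in place throughout. The three reacting atoms N3, C9 and C6 therefore make up a three-membered ring at the transition state.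

Questions I want answered as I walk the path. Where in the stretch of bond change does the transition state lie? How high is it? Do the two bonds change in step, or does one of them go first? And what does the molecule look like close to the product end?

Conventions before any number: bond orders are Wiberg bond orders in the IAO basis. Also, the level is B3LYP-D3(BJ)/def2-SVP in the gas phase and the energies are given in electronic energy, unless something else is named; a barrier is counted from the minimum at the reactant end of the path.

Start at the top of the profile, and look at the triangle: how close has C9 come to C6, and how much of the link from C6 to nitrogen is still there? The calculation finds that at 33% of the stretch of the path in which the bonds change the electronic energy at B3LYP-D3(BJ)/def2-SVP in the gas phase is 11.1 kcal/mol above the minimum at the reactant end of the path, with C9-C6 at 1.84 Å (bond order 0.53), N3-C6 at 1.49 Å (0.84). As for the location of the saddle point, the transition state comes at 33% of the stretch of the path in which the bonds change.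

Now the height. For the climb the calculation gives an 11.1 kcal/mol barrier in electronic energy above the minimum at the reactant end of the path at B3LYP-D3(BJ)/def2-SVP in the gas phase. A single-point energy on the same geometry gives a 13.1 kcal/mol barrier in electronic energy above the minimum at the reactant end of the path at ωB97M-V/def2-TZVP//B3LYP-D3(BJ)/def2-SVP in the gas phase.

Next thing to watch is the far side of the saddle. The vinyl carbon has to let go of nitrogen, and the carbon-carbon link has to settle to a normal single bond. So look again at the same two distances and bond orders, this time close to the product end, and at where the energy stands relative to the starting ylide. There the calculation finds that at 95% of the stretch of the path in which the bonds change the electronic energy at B3LYP-D3(BJ)/def2-SVP in the gas phase is -33.6 kcal/mol above the minimum at the reactant end of the path, with C9-C6 at 1.50 Å (bond order 1.01), N3-C6 at 1.95 Å (0.14).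

That leaves the question of sequence within the triangle. According to the calculation, along the path C9-C6 changes before N3-C6.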